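What happens, bond by bond, in the step `C[C:7]#[N+:8][S-:6].N#CC[N:4]=[CH2:5]>>C[C:7]1=[N:8][S:6][N:4](CC#N)[CH2:5]1`?

A methyl group sits on C7 of `C[C:7]#[N+:8][S-:6]`, and a cyanomethyl group sits on N4 of `[CH2:5]=[N:4]CC#N`; C5 is a methylene end, and S6 carries no group. The step drawn here, read from left to right, is a 1,3-dipolar cycloaddition of a nitrile sulfide to an imine. This way round is one of two ways in which these two partners could add; calculation alone does not settle which way such partners take in an experiment.

In the nitrile sulfide, C7 is triple-bonded to N8, which bears a formal positive charge, and N8 is singly bonded to S6, which bears a formal negative charge. In the imine, N4 is double-bonded to C5. The product `C[C:7]1=[N:8][S:6][N:4](CC#N)[CH2:5]1` is a neutral five-membered ring of one sulfur, two nitrogen and two carbon atoms. Two bonds are new on the product side: C7-C5 forms between the two carbon ends of the partners, and S6-N4 forms between the sulfur and the imine nitrogen. No bond is gone outright. C7-N8 drops to a double bond, and C5-N4 drops to a single bond.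

All energies are electronic energies in the gas phase; one set of geometries, optimised at B3LYP-D3(BJ)/def2-SVP, serves both levels; a reaction energy is the difference between the separate, relaxed molecules of the two sides. This step's reaction energy reads -30.1 kcal/mol at B3LYP-D3(BJ)/def2-SVP and -37.9 kcal/mol at ωB97M-V/def2-TZVP; the shift is -7.8 kcal/mol. Among the 69 steps counted for this class, shifts run from -6.8 kcal/mol to -4.4 kcal/mol in eight cases of ten, with a median of -5.4 kcal/mol; not among those counted, this step lies under that span. For a further step of this class, the class's rule gives that step's reaction energy at ωB97M-V/def2-TZVP as the one at B3LYP-D3(BJ)/def2-SVP less 5.4 kcal/mol, usually to within 1.4 kcal/mol, that span's farthest reach from its median; that margin is on the change of level alone. On this step: -30.1 kcal/mol less 5.4 kcal/mol gives -35.5 kcal/mol; the calculation at ωB97M-V/def2-TZVP has -37.9 kcal/mol; the two values lie 2.4 kcal/mol apart, outside the margin.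

How often such an estimate holds was counted on some computed cases of the class; for further cases it may hold less often.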